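`[CH3:6][OH:9].c1cncc([C:7](C2CC2)=[O:1])c1`

When methanol hands two hydrogens to this ketone, how high is the climb and how do the bonds move?

Begin with the drawing. In the ketone, C7 is double-bonded to O1 and carries a pyridine ring and a cyclopropyl ring. In the alcohol, C6 is bonded to O9 and holds H6, while O9 holds H9. The reaction as drawn is `[CH3:6][OH:9].c1cncc([C:7](C2CC2)=[O:1])c1>>[CH2:6]=[O:9].c1cncc([C@@H:7](C2CC2)[OH:1])c1`. As drawn, from left to right, this step is an uncatalysed transfer of two hydrogens from an alcohol to a carbonyl group. H6-C7 and H9-O1 form, while H6-C6 and O9-H9 break. In the drawing, C6-O9 rises to a double bond and C7-O1 drops to a single bond.

Here is what one would expect from the structures. The forecaster reasoned that methanol would be a poor donor of H6 and that nothing would polarize the carbonyl beforehand. The forecaster inferred a figure for the barrier from these points. The forecaster thought the step uphill overall, so the transition state should lie late. The forecaster argued that H9 would have to stretch away from O9 before O1 could catch it, so O9-H9 should change ahead of H9-O1. It pictured H6 moving in the transition state proper and H9 finishing its jump afterwards, so the path should run in two stages.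

Now for the calculation. For the energies that come, barriers are counted from the complex of the two partners; unless something else is named they are given in electronic energy, in the gas phase, at B3LYP-D3(BJ)/def2-SVP. For the bonds, bond orders are Wiberg bond orders in the IAO basis.

Where does the transition state lie? The transition state comes at 46% of the stretch of the path in which the bonds change. In the calculation, the climb to it comes out as a barrier in electronic energy above the complex of the two partners at ωB97M-V/def2-TZVP//B3LYP-D3(BJ)/def2-SVP in the gas phase that comes to 41.1 kcal/mol. The path itself carries a barrier in electronic energy above the complex of the two partners at B3LYP-D3(BJ)/def2-SVP in the gas phase that comes to 36.9 kcal/mol. On the height of that climb, the blind forecast of 42.0 kcal/mol for the barrier in electronic energy above the complex of the two partners at B3LYP-D3(BJ)/def2-SVP in the gas phase lies 5.1 kcal/mol over the calculated value. The blind forecast that the transition state would be late does not hold: judged by how far the bond changes have come at the transition state, 56% on average (under 40% early, over 60% late), the transition state is central; the per cent of the stretch says where it lies on the way, which is another measure.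

Do the bonds change together or one after the other? Along the path H9-O1 and H6-C7 change together. As for the shape of the path, the blind forecast that the path would run in two stages does not hold: along the path the bonds change in one stage. For the handover of H9, the forecast that O9-H9 would change before H9-O1 along the path stays open: the calculation does not settle it.

Watch H6 between C6 and C7, and H9 between O9 and O1: 50% into the stretch of the path in which the bonds change, the electronic energy at B3LYP-D3(BJ)/def2-SVP in the gas phase stands at 35.7 kcal/mol above the complex of the two partners; H6-C7 is 1.26 Å long (bond order 0.57), H9-O1 is 1.05 Å long (0.61), H6-C6 is 1.43 Å long (0.34), O9-H9 is 1.36 Å long (0.26). Stay with H6 and H9: 97% into that stretch the energy stands at 25.5 kcal/mol; H6-C7 is 1.12 Å long (bond order 0.84), H9-O1 is 0.98 Å long (0.78), H6-C6 is 1.83 Å long (0.08), O9-H9 is 1.73 Å long (0.09). The point at 97% of that stretch is not the path's end: its energy stands 9.7 kcal/mol above the minimum at the product end of the path. The calculation gives a reaction energy of 15.8 kcal/mol in electronic energy between the minima at the two ends of the path at B3LYP-D3(BJ)/def2-SVP in the gas phase.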